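What is the barrier of this step, and what does it tell me about a next step of the same class?

Start with the drawing and with the groups on the reacting atoms: `COc1ccc([CH:4]=[N+:3]=[N-:5])cc1.Cl[C:1]#[CH:2]>>COc1ccc([C@H:4]2[N:3]=[N:5][CH:2]=[C:1]2Cl)cc1`. The step drawn here, read from left to right, is a 1,3-dipolar cycloaddition of a diazo compound to an alkyne.

In the diazo compound, C4 carries one hydrogen and a phenyl ring, and that ring has a methoxy group para to C4. C4 is double-bonded to N3, and N3 is double-bonded to the terminal nitrogen, N5. The formal charges stand on these two nitrogens: plus on N3, minus on N5. The chain of C4, N3 and N5 is the part of this molecule that reacts. The phenyl ring and its methoxy group stand outside that chain and appear unchanged in the product.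

The alkyne is chloroacetylene. Its two carbons, C1 and C2, are joined by a triple bond. C1 bears the chlorine atom and C2 bears one hydrogen.

Now read across the arrow. Two bonds form, both between the two molecules: C4-C1 joins the diazo carbon to the chlorine-bearing alkyne carbon, and N5-C2 joins the terminal nitrogen to the hydrogen-bearing alkyne carbon. C4-N3 drops to a single bond. C1-C2 drops to a double bond. At the saddle point, C4, N3, N5, C2 and C1 form a ring of five atoms.

The product holds a new five-membered ring. C4 is now a ring carbon bearing its hydrogen and the phenyl ring, with a defined configuration as drawn. C1 and C2 keep their chlorine and hydrogen on the ring's carbon-carbon double bond, and the formal charges are gone.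

Barriers from the separated molecules, in electronic energy, in the gas phase, on geometries optimised at B3LYP-D3(BJ)/def2-SVP. This step's barrier is 18.0 kcal/mol at B3LYP/def2-SVP and 10.9 kcal/mol at B3LYP-D3(BJ)/def2-SVP: it moves by -7.1 kcal/mol. For that change the class's median is -7.9 kcal/mol over 226 steps computed alike; eight of ten lie between -9.7 kcal/mol and -6.2 kcal/mol; this step lies inside that span. Add the class's median to a barrier at B3LYP/def2-SVP: in eight of ten or more of these steps the sum lay within 1.8 kcal/mol of the barrier at B3LYP-D3(BJ)/def2-SVP; on a next step of the class allow for as much. This step's own sum, 10.1 kcal/mol, misses its barrier at B3LYP-D3(BJ)/def2-SVP by 0.8 kcal/mol: within the allowance.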